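When people quote "the barrier" for this azide and this alkene, which number do they mean?

Begin with the ring of atoms in which the bonds change, and read it off the reaction as drawn: `COC(=O)[N:1]=[N+:5]=[N-:8].CNC(=O)[CH:9]=[CH2:2]>>CNC(=O)[C@@H:9]1[N:1](C(=O)OC)[N:5]=[N:8][CH2:2]1`

As drawn, from left to right, this step is a 1,3-dipolar cycloaddition of an azide to an alkene.

Five atoms make up that ring: N1, N5 and N8 of the azide, and C9 and C2 of the alkene. N1 carries the ester group and C9 carries the amide group. N1-C9 forms, N8-C2 forms, and the ring closes. C9-C2 drops to a single bond, and so does N1-N5. The saddle point between the two ends is s-cis: the carbonyl group on C9 has its oxygen on the same side of its bond to C9 as the double bond C9-C2.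

That saddle point is one structure, yet several honest numbers can describe it. Which kind of energy is being quoted? From which starting point is it counted? How far apart do the answers lie?

We need a convention before any number: Unless something else is named, an energy here is an electronic energy at ωB97M-V/def2-TZVP on geometries from B3LYP-D3(BJ)/def2-SVP in the gas phase, and a barrier is counted from the separated molecules.

Start with the bare electronic energy, where the saddle point has a barrier of 17.4 kcal/mol above the separated molecules, in electronic energy at ωB97M-V/def2-TZVP//B3LYP-D3(BJ)/def2-SVP in the gas phase. Zero-point energy comes next, and the step then has a barrier of 18.6 kcal/mol above the separated molecules, in electronic energy with zero-point energy at ωB97M-V/def2-TZVP//B3LYP-D3(BJ)/def2-SVP in the gas phase. Moving on to enthalpy, the calculation finds a barrier of 18.0 kcal/mol above the separated molecules, in enthalpy at ωB97M-V/def2-TZVP//B3LYP-D3(BJ)/def2-SVP in the gas phase.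

The next quantity is the one that enters the rate constant of a step: the difference between the transition state and its starting point, with the thermal terms included.

For this step it comes out as a barrier of 31.0 kcal/mol above the separated molecules, in free energy (harmonic, 1 atm) at ωB97M-V/def2-TZVP//B3LYP-D3(BJ)/def2-SVP in the gas phase. Now treat the low modes differently, and the step has a barrier of 32.0 kcal/mol above the separated molecules, in free energy (low modes after Grimme, 1 atm) at ωB97M-V/def2-TZVP//B3LYP-D3(BJ)/def2-SVP in the gas phase. The standard state is the last choice on this path. Changing it gives a barrier of 29.1 kcal/mol above the separated molecules, in free energy (harmonic, 1 M) at ωB97M-V/def2-TZVP//B3LYP-D3(BJ)/def2-SVP in the gas phase. With the other treatment of the low modes, the same change gives a barrier of 30.2 kcal/mol above the separated molecules, in free energy (low modes after Grimme, 1 M) at ωB97M-V/def2-TZVP//B3LYP-D3(BJ)/def2-SVP in the gas phase.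

So far every count has begun with the two molecules apart. They can also meet and form a complex, which is the minimum at the reactant end of the path. What does the count look like from there?

Measured from that complex, the step has a barrier of 24.1 kcal/mol above the complex of the two partners, in electronic energy at ωB97M-V/def2-TZVP//B3LYP-D3(BJ)/def2-SVP in the gas phase. Its free-energy counterpart is a barrier of 26.1 kcal/mol above the complex of the two partners, in free energy (harmonic, 1 atm) at ωB97M-V/def2-TZVP//B3LYP-D3(BJ)/def2-SVP in the gas phase.

How far apart do the two starting points lie with the method used for the geometries?

Counted from the complex of the two partners the barrier in electronic energy at B3LYP-D3(BJ)/def2-SVP in the gas phase is 10.4 kcal/mol higher than counted from the separated molecules. One caution: in a basis of this size each partner borrows the other's basis functions once the two are close, which lowers the complex and the transition state by a few kcal/mol against the separated molecules (basis-set superposition).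

Where does the ring closure lead?

The step has a reaction energy of -22.8 kcal/mol between the minima at the two ends of the path, in electronic energy at B3LYP-D3(BJ)/def2-SVP in the gas phase.

The step shows a reaction energy of -27.1 kcal/mol between the minima at the two ends of the path, in electronic energy at ωB97M-V/def2-TZVP//B3LYP-D3(BJ)/def2-SVP in the gas phase.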